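`[H]/[N:1]=[CH:4]/NC=O`

I read the drawing before anything else. C4 carries H4 and a double bond to N1. Its other neighbour is a nitrogen, and that nitrogen carries a formyl group. The formyl group therefore sits one atom away from C4. N1 carries one hydrogen of its own besides its bond to C4. The atoms that react are few: N1, C4 and H4. Here is the step: `[H]/[N:1]=[CH:4]/NC=O>>O=CN[C-:4]=[NH2+:1]`.

On the right side the former H4 sits on N1. N1 now bears two hydrogens and a formal plus charge. C4 bears a formal minus charge and no hydrogen. The formyl group is drawn the same on both sides. I commit to the bookkeeping. C4-H4 breaks. N1-H4 forms. That is one bond lost and one bond made, both to the same hydrogen. N1-C4 is drawn double on both sides, so the drawing tells me nothing more about it. At the transition state the reacting atoms form a ring of three atoms.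

Now the expectation from these structures alone. The forecaster argued that a shift like this should be costly. It reasoned that a strong carbon-hydrogen bond would have to break with H4 bridging C4 and N1. It thought the three-centre arrangement would be awkward, with H4 partly bonded to both ends. It expected the product to lie well uphill because of its separated charges. The forecaster judged that these costs would put the barrier in the upper range for hydrogen migrations. The forecaster concluded that the transition state should resemble that product and come late. The forecaster reasoned that H4 would have to leave carbon before it could settle on nitrogen, so C4-H4 should change earlier. The forecaster pictured one concerted transfer that would run in one stage.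

I set that aside and walk the path. What follows is electronic energy at B3LYP-D3(BJ)/def2-SVP in the gas phase wherever nothing else is named, with each barrier counted from the minimum at the reactant end of the path. Bond orders are Wiberg bond orders in the IAO basis and charges are IAO charges. H4 is the atom that moves. Its two bonds are what I read. I want two things at each stop: the energy and the state of those two bonds.

My opening stop is on the climb. In the calculation, 27% into the stretch of the path in which the bonds change, the electronic energy at B3LYP-D3(BJ)/def2-SVP in the gas phase stands at 75.4 kcal/mol above the minimum at the reactant end of the path; N1-H4 is 1.42 Å long (bond order 0.25), C4-H4 is 1.22 Å long (0.68).

Where is the top of the climb? The transition state comes at 42% of the stretch of the path in which the bonds change. What do the two bonds to H4 look like at that top? 42% into the stretch of the path in which the bonds change, the electronic energy at B3LYP-D3(BJ)/def2-SVP in the gas phase stands at 78.2 kcal/mol above the minimum at the reactant end of the path; N1-H4 is 1.31 Å long (bond order 0.39), C4-H4 is 1.28 Å long (0.52).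

How high is that top in numbers? The calculation puts the saddle at a barrier of 78.2 kcal/mol in electronic energy above the minimum at the reactant end of the path at B3LYP-D3(BJ)/def2-SVP in the gas phase. Beside it stands a barrier of 75.5 kcal/mol in electronic energy above the minimum at the reactant end of the path at ωB97M-V/def2-TZVP//B3LYP-D3(BJ)/def2-SVP in the gas phase. The height now. The blind forecast of 70.0 kcal/mol for the barrier in electronic energy above the minimum at the reactant end of the path at B3LYP-D3(BJ)/def2-SVP in the gas phase lies 8.2 kcal/mol under the calculated value. On placement along the path, the blind forecast that the transition state would be late does not hold: judged by how far the bond changes have come, the transition state is central.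

I take each of the two bonds by itself. C4-H4 is half changed at 45% of the stretch of the path in which the bonds change, and N1-H4 is half changed at 48% of that stretch. What of the sequence of the two bonds? The blind forecast that C4-H4 would change before N1-H4 along the path stays open: the calculation does not settle it.

Then I go past the top and look again at the bonds to H4. Beyond the top, 93% into the stretch of the path in which the bonds change, the electronic energy at B3LYP-D3(BJ)/def2-SVP in the gas phase stands at 58.6 kcal/mol above the minimum at the reactant end of the path; N1-H4 is 1.07 Å long (bond order 0.80), C4-H4 is 1.61 Å long (0.11).

The point at 93% of that stretch is not the path's end: its energy stands 35.2 kcal/mol above the minimum at the product end of the path. Next comes a reaction energy in electronic energy between the minima at the two ends of the path at B3LYP-D3(BJ)/def2-SVP in the gas phase that comes to 23.4 kcal/mol.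

What of the number of stages along the path? The blind forecast that the path would run in one stage holds: the path runs in one stage.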